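`CC[C:7](C)=[N+:3]=[N-:5].C[C:6]#[CH:4]>>CC[C@@:7]1(C)[N:3]=[N:5][CH:4]=[C:6]1C`

`CC[C:7](C)=[N+:3]=[N-:5].c1csc([C:6]#[CH:4])c1>>CC[C@@:7]1(C)[N:3]=[N:5][CH:4]=[C:6]1c1cccs1`

As drawn, from left to right, either reaction is a 1,3-dipolar cycloaddition of a diazo compound to an alkyne.

The methyl member and the 2-thienyl member both start from one and the same diazo compound. Its carbon, C7, carries an ethyl group and a methyl group and is double-bonded to N3, which bears the positive charge; N3 is joined in turn to the end nitrogen N5, which bears the negative charge. The other partner in each case is a terminal alkyne: C4 holds the hydrogen, C6 holds the substituent, and the two are triply bonded. In both members two new bonds form, C7-C6 and N5-C4. In the same step, C7-N3 drops to a single bond and C6-C4 drops to a double bond. No bond breaks as drawn. Each product is a ring of five atoms, running C7, N3, N5, C4, C6, with a nitrogen-nitrogen double bond and a carbon-carbon double bond. The one change is the group on C6: a methyl group in the methyl member, and a thiophene ring bound through its carbon next to sulfur in the 2-thienyl member. That group sits directly on an atom that gains a bond, and in the product it stays on C6, next to C7.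

Every barrier below is an electronic energy at B3LYP-D3(BJ)/def2-SVP; two barriers that lie 1.0 kcal/mol or less apart count as too close to call; no structure is optimised anew in the solvent model: the geometries are the gas-phase ones; either member's barrier starts from the separated molecules.

In the gas phase the barrier is 12.0 kcal/mol for the methyl member and 7.1 kcal/mol for the 2-thienyl member: the 2-thienyl member has the lower barrier, by 4.9 kcal/mol.

In a conductor-like polarizable continuum model of acetonitrile, the methyl member has a barrier of 13.2 kcal/mol and the 2-thienyl member one of 8.9 kcal/mol: the 2-thienyl member has the lower barrier, by 4.3 kcal/mol.

The barriers move by +1.2 kcal/mol for the methyl member and by +1.8 kcal/mol for the 2-thienyl member between the gas phase and the conductor-like model of acetonitrile; the gap between the two, counted as the 2-thienyl member's barrier less the methyl member's, changes from -4.9 kcal/mol to -4.3 kcal/mol, by 0.6 kcal/mol.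

Over 326 counted pairs, made of 312 reactions of this class, a single barrier moves by a median of 1.5 kcal/mol, the gap of a pair by a median of 0.6 kcal/mol, signs left aside; eight of ten gaps stay within 1.4 kcal/mol; of the 225 pairs whose gap is called in the gas phase, the order in the conductor-like model of acetonitrile is the same in 203, the reverse in 1 and too close to call in 21; this pair is among those counted.

When a further pair of the class is taken up, the gap in the conductor-like model of acetonitrile is usually found within 1.4 kcal/mol of the gap in the gas phase; against a gap's 0.6 kcal/mol, a barrier's own median move is 1.5 kcal/mol: twice as much or more; how true the continuum model is lies outside these numbers.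

This pair's gap moves by 0.6 kcal/mol, within the allowance of 1.4 kcal/mol; the pair's order holds: the 2-thienyl member has the lower barrier in the gas phase and in the conductor-like model of acetonitrile.

How often such an estimate holds was counted on some computed cases of the class; for further cases it may hold less often.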